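A methoxy group on one reacting carbon, a pyridine ring on the carbon next to it: `C[O:5][C:4][CH2:3]c1cccnc1>>C[O:5]/[CH:4]=[CH:3]/c1cccnc1`. As drawn, from left to right, this step is a 1,2-shift of hydrogen in a singlet carbene.

Notes on the reactant. C4 is the carbene carbon, two-coordinate as drawn, with O5 on one side and C3 on the other. O5 carries a methyl group, so C4 bears a methoxy group and no hydrogen. C3 is a methylene carbon: it holds H3, a second hydrogen and the six-membered pyridine ring. Careful with the ring position: the ring carbon bonded to C3 is separated from the ring nitrogen by one ring carbon. So the nitrogen is neither directly beside the attachment point nor opposite it. The drawing has no formal charges on either side. The methyl group and the pyridine ring are drawn the same in reactant and product, and none of their atoms carries a label.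

Now the changes. H3 is the atom that changes its carbon partner: H3-C3 breaks and H3-C4 forms, all in this one step. C3-C4 rises to a double bond. What is new in the product is that double bond, with C4 now bearing the former H3 and the methoxy group, and C3 bearing its remaining hydrogen and the ring. As drawn, the methoxy group and the ring stand trans across C3-C4.

Geometries from B3LYP-D3(BJ)/def2-SVP; on them electronic energies in the gas phase, barriers from the reactant at its lowest located minimum. The barrier of this step: 18.4 kcal/mol at B3LYP/def2-SVP; 18.6 kcal/mol at B3LYP-D3(BJ)/def2-SVP; the move, +0.2 kcal/mol. Of its class 117 steps are computed alike: for them that move has a median of +0.3 kcal/mol, and eight of ten lie between 0.0 kcal/mol and +1.3 kcal/mol: this step lies inside that span. The class's median move, +0.3 kcal/mol, is small: what counts on a next step of this class computed alike is the allowance: the barrier at B3LYP/def2-SVP with the median added came within 1.0 kcal/mol of the barrier at B3LYP-D3(BJ)/def2-SVP in eight of ten or more of these steps. For this step too the sum came within the allowance: 18.7 kcal/mol, 0.1 kcal/mol from its barrier at B3LYP-D3(BJ)/def2-SVP; taken as it is, the barrier at B3LYP/def2-SVP misses that at B3LYP-D3(BJ)/def2-SVP by 0.2 kcal/mol; this step is one of the 117 steps counted.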